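Fluorine and hydrogen sit on one reacting carbon and a silyl ether chain stands next to another in `O=[C:2]=[CH:4]F.C[Si](C)(C)OC[CH:1]=[O:6]>>C[Si](C)(C)OC[C@H:1]1[C@H:4](F)[C:2](=O)[O:6]1`. The step drawn here, read from left to right, is a [2+2] cycloaddition of a ketene with a carbonyl compound to a beta-lactone. The ketene is fluoroketene. Its cumulated backbone runs from the unlabelled oxygen through C2 to C4, with a double bond on each side of C2. C2 bears no hydrogen and no further substituent, and C4 bears the fluorine and one hydrogen. The carbonyl compound is an aldehyde, the trimethylsilyl ether of glycolaldehyde. Its carbonyl carbon C1 is double-bonded to O6 and bears one hydrogen and a methylene group. That methylene group carries an oxygen, and this oxygen carries a silicon atom with three methyl groups, which places the ether oxygen two bonds from C1. None of the atoms of this chain takes part in the bond changes.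

Two new bonds link the two molecules. C4-C1 forms between the end carbon of the ketene and the aldehyde carbon, and C2-O6 forms between the central carbon of the ketene and the aldehyde oxygen. C4-C2 drops to a single bond, and C1-O6 drops to a single bond. The double bond from C2 to the unlabelled oxygen is drawn on both sides of the arrow. The product contains every atom of the two molecules and holds a new four-membered ring. Its ring members are C1, C4, C2 and O6. C2 is now the carbonyl carbon of the lactone, C4 bears fluorine and hydrogen, and C1 bears hydrogen and the silyl ether chain. C1 and C4 are drawn as stereocentres, each with a defined configuration.

In this class two molecules meet at the saddle point; level, geometries and harmonic frequencies: B3LYP-D3(BJ)/def2-SVP, gas phase; both barriers count from the separated molecules. Zero-point energy is what a molecule's vibrations keep at absolute zero; a barrier takes in its change from starting point to saddle point. 5.6 kcal/mol in electronic energy, 7.5 kcal/mol with zero-point energy: a correction of +1.9 kcal/mol. In the 380 reactions counted for this class the median correction is +1.6 kcal/mol, four in five from +1.2 kcal/mol to +1.9 kcal/mol. What to try on a further reaction of the class: add 1.6 kcal/mol, allow a margin of 0.4 kcal/mol; at least four cases in five stayed inside that. Here: 5.6 kcal/mol plus 1.6 kcal/mol makes 7.2 kcal/mol, against 7.5 kcal/mol computed: 0.3 kcal/mol apart, inside the margin.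

How often such an estimate holds was counted on some computed cases of the class; for further cases it may hold less often.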